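Start with the structures as drawn. The first partner, `[O:7]=[C:10]=[CH:1][C:6](=[O:8])Br`, carries a bromine on C6, and from the acyl oxygen O8 the chain runs through C6 and C1 to the ketene carbon C10, which bears O7. The second partner is an aldehyde, `[CH2:4]=[O:9]` in the hydrogen member and `[O:9]=[CH:4]C(F)(F)F` in the trifluoromethyl member. Two new bonds are drawn: O8-C4 forms and C10-O9 forms, and a six-membered ring results, `[O:7]=[C:10]1[CH:1]=[C:6](Br)[O:8][CH2:4][O:9]1` or `[O:7]=[C:10]1[CH:1]=[C:6](Br)[O:8][C@H:4](C(F)(F)F)[O:9]1`. The one change sits directly on C4, an atom that takes up a new bond, and next to O9, which takes up the other.

The forecaster reasoned that the approach of O9 onto C10 would come before the closure at C4. It argued that the barrier should depend mainly on how readily O9 gives up a lone pair. The trifluoromethyl group was expected to pull electron density out of the carbonyl and make O9 a poorer donor. The forecaster thought that C4 would become keener to accept O8, but that this help would not decide the barrier. It also expected the size of the group to add a penalty at C4. The forecaster therefore expected the hydrogen member to have the lower barrier, with a gap that the partial offset should keep moderate.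

A word on conventions: what follows is electronic energy at ωB97M-V/def2-TZVP on geometries from B3LYP-D3(BJ)/def2-SVP in the gas phase wherever nothing else is named, with each barrier counted from the separated molecules. On the order of the two members, the blind forecast that the hydrogen member would have the lower barrier holds: the barrier in electronic energy above the separated molecules at ωB97M-V/def2-TZVP//B3LYP-D3(BJ)/def2-SVP in the gas phase for the trifluoromethyl member, 6.8 kcal/mol, is higher than that for the hydrogen member, 5.3 kcal/mol. As to the size of the difference, the blind forecast of 3.0 kcal/mol for the gap by which the hydrogen member would lie below the other, both barriers taken in electronic energy above the separated molecules at ωB97M-V/def2-TZVP//B3LYP-D3(BJ)/def2-SVP in the gas phase, came out 1.5 kcal/mol too large, which counts as a hit. Stated from one member to the other, the barrier in electronic energy above the separated molecules at ωB97M-V/def2-TZVP//B3LYP-D3(BJ)/def2-SVP in the gas phase of the trifluoromethyl member lies 1.5 kcal/mol above that of the hydrogen member.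

Now the two transition states. The group stands on C4. The bond to ask about next is O8-C4, and the optimised structures say that O8-C4 at the transition state of the hydrogen member, 2.15 Å, is longer than that bond at the transition state of the trifluoromethyl member, 1.96 Å. Within the hydrogen member, O8-C4 at the transition state of the hydrogen member, 2.15 Å, is longer than C10-O9, 1.93 Å. Within the other member, O8-C4 at the transition state of the trifluoromethyl member, 1.96 Å, and C10-O9, 1.94 Å, are about the same.

For what comes next, by bond order is meant the Wiberg bond order in the IAO basis, by charge the IAO charge, at B3LYP-D3(BJ)/def2-SVP. In these terms O8-C4 and C10-O9 are about equally far along at the transition state of the trifluoromethyl member, and the transition state is early in both members. On the substituted carbon itself, the charge on C4 at the transition state of the hydrogen member, 0.18 e, is more negative than that at the transition state of the trifluoromethyl member, 0.25 e. Its neighbour is the aldehyde oxygen, where the charge on O9 at the transition state of the hydrogen member, -0.34 e, is more positive than that at the transition state of the trifluoromethyl member, -0.39 e. Elsewhere, the two members are about the same in the C10-O9 distance and the charge on O8, all at the transition state. At the end of the step, the reaction energy in electronic energy between the separate, relaxed molecules of the two sides at ωB97M-V/def2-TZVP//B3LYP-D3(BJ)/def2-SVP in the gas phase for the hydrogen member, -24.6 kcal/mol, is lower than that for the trifluoromethyl member, -22.5 kcal/mol.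

Which charge at the transition state goes with the lower barrier in this pair?

In this pair the lower barrier in electronic energy above the separated molecules at ωB97M-V/def2-TZVP//B3LYP-D3(BJ)/def2-SVP in the gas phase goes with the less negative charge on O9 at the transition state.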